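In `CCC/[C:9](C)=[S+:3]/[O-:6]`, C9 carries a propyl group and a methyl group and is double-bonded to S3. S3 bears the formal positive charge, and O6, attached to it, bears the formal negative charge. In `COC(=O)[CH:7]=[CH2:5]`, C7 carries the methyl ester group and C5 is a methylene end. The two molecules combine to give `CCC[C@@:9]1(C)[S:3][O:6][CH2:5][C@@H:7]1C(=O)OC`. The step drawn here, read from left to right, is a 1,3-dipolar cycloaddition of a sulfine (a thiocarbonyl oxide) to an alkene.

Which bonds change? C9-C7 and O6-C5 are the two new bonds, one at each end of the alkene. C9-S3 drops to a single bond, and C7-C5 drops to a single bond. The drawn product is thus a ring running through C9, S3, O6, C5 and C7. C9 keeps its propyl and methyl groups, and C7 keeps the ester group.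

What structure does the step pass through? The saddle point and the minima on both sides were optimised at B3LYP-D3(BJ)/def2-SVP in gas phase. At the saddle point the reacting atoms form a ring of five atoms, and the shape is exo, with the ester carbonyl group s-trans to the reacting C7-C5 double bond.

How high is the barrier at the level of those geometries, and how much energy separates the two sides? What follows is electronic energy at B3LYP-D3(BJ)/def2-SVP in the gas phase wherever nothing else is named, with each barrier counted from the separated molecules. The approach of the two molecules costs an 8.5 kcal/mol barrier in electronic energy above the separated molecules at B3LYP-D3(BJ)/def2-SVP in the gas phase. Between the two sides lies a -36.7 kcal/mol reaction energy in electronic energy between the separate, relaxed molecules of the two sides at B3LYP-D3(BJ)/def2-SVP in the gas phase.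

Every other level here is a single point on those optimised structures. What does such a single point give, level by level? Take B3LYP-D3(BJ)/6-31G(d) to begin with. This single point yields a 9.0 kcal/mol barrier in electronic energy above the separated molecules at B3LYP-D3(BJ)/6-31G(d)//B3LYP-D3(BJ)/def2-SVP in the gas phase. The two sides show a -35.5 kcal/mol reaction energy in electronic energy between the separate, relaxed molecules of the two sides at B3LYP-D3(BJ)/6-31G(d)//B3LYP-D3(BJ)/def2-SVP in the gas phase. Set against B3LYP-D3(BJ)/def2-SVP, B3LYP-D3(BJ)/6-31G(d)//B3LYP-D3(BJ)/def2-SVP moves the barrier, counted from the separated molecules, by 0.5 kcal/mol, which counts as about the same, both in electronic energy in the gas phase.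

What happens with another basis set, in B3LYP-D3(BJ)/def2-TZVP? The saddle point now comes out with an 18.6 kcal/mol barrier in electronic energy above the separated molecules at B3LYP-D3(BJ)/def2-TZVP//B3LYP-D3(BJ)/def2-SVP in the gas phase. For the two sides the calculation returns a -19.0 kcal/mol reaction energy in electronic energy between the separate, relaxed molecules of the two sides at B3LYP-D3(BJ)/def2-TZVP//B3LYP-D3(BJ)/def2-SVP in the gas phase. Set against B3LYP-D3(BJ)/def2-SVP, B3LYP-D3(BJ)/def2-TZVP//B3LYP-D3(BJ)/def2-SVP raises the barrier, counted from the separated molecules, by 10.1 kcal/mol, both in electronic energy in the gas phase.

The final level keeps the basis set of the one before and brings in another functional. What does ωB97M-V/def2-TZVP give for this saddle point? On the same structures it delivers a 20.2 kcal/mol barrier in electronic energy above the separated molecules at ωB97M-V/def2-TZVP//B3LYP-D3(BJ)/def2-SVP in the gas phase. The two sides carry a -29.5 kcal/mol reaction energy in electronic energy between the separate, relaxed molecules of the two sides at ωB97M-V/def2-TZVP//B3LYP-D3(BJ)/def2-SVP in the gas phase. Set against B3LYP-D3(BJ)/def2-SVP, ωB97M-V/def2-TZVP//B3LYP-D3(BJ)/def2-SVP raises the barrier, counted from the separated molecules, by 11.7 kcal/mol, both in electronic energy in the gas phase.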